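Which bonds change in the step `O=C1CC/[N+:2](=[CH:4]\c2ccccc2)[N-:3]1.C[CH:8]=[O:6]>>C[C@@H:8]1[C@@H:4](c2ccccc2)[N:2]2CCC(=O)[N:3]2[O:6]1`, in what sequence, and how high is its barrier?

C4-C8 and N3-O6 have to form. C4-N2 drops to a single bond, and C8-O6 drops to a single bond. The drawn product holds two five-membered rings that share a nitrogen-nitrogen bond. On the reacting atoms, C4 carries a phenyl ring and one hydrogen, C8 carries a methyl group and one hydrogen, N2 bears the formal positive charge and N3 the formal negative charge, with the ring carbonyl group attached to N3.

The step drawn here, read from left to right, is a 1,3-dipolar cycloaddition of an azomethine imine to a carbonyl group. This way round is one of two ways in which these two partners could add; calculation alone does not settle which way such partners take in an experiment.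

Partner A is `O=C1CC/[N+:2](=[CH:4]\c2ccccc2)[N-:3]1`, which bears N2, N3 and C4, and partner B is `C[CH:8]=[O:6]`, which bears O6 and C8. Partner A already holds a five-membered ring, and that ring stays intact in the product.

Does the path pass through an intermediate, and which of the two new bonds moves in front? Here by bond order is meant the Wiberg bond order in the IAO basis, by charge the IAO charge. The optimised saddle point has lengths of 1.78 Å for C4-C8 and 2.13 Å for N3-O6 at the transition state, on the way to C4-C8 measuring 1.56 Å at the product end of the path and N3-O6 measuring 1.55 Å. The same structure carries a C4-C8 bond order of 0.67 at the transition state and an N3-O6 bond order of 0.31. C4-C8 has made 71% of its change in bond order, and N3-O6 has made 37% of its change in bond order. At the transition state, N3-O6 is less advanced than C4-C8, and along the path C4-C8 changes before N3-O6. On the question of an intermediate, along the path the bonds change in one stage, and the transition state is central.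

How is the motion over the saddle point shared between the new bonds? The saddle point has a single imaginary frequency of 270i cm-1. Of the stretching of the two forming bonds in the imaginary mode, C4-C8 makes up 56%.

Which partner gives electrons on the way there? Partner A has given up 0.30 e of charge at the transition state, and partner B has taken up 0.30 e of charge at the transition state.

Next comes the height of the climb. Unless the sentence names something else, read every energy as electronic energy at B3LYP-D3(BJ)/def2-SVP in the gas phase and every barrier as measured from the complex of the two partners. With that settled, the calculation arrives at a barrier of 32.4 kcal/mol above the complex of the two partners, in electronic energy at B3LYP-D3(BJ)/def2-SVP in the gas phase.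

What does it cost to bend each partner into its shape at the saddle point? The electronic distortion energy of partner B at B3LYP-D3(BJ)/def2-SVP in the gas phase, 24.4 kcal/mol, is smaller than that of partner A, 30.4 kcal/mol. Against these costs stands an electronic interaction energy of -34.2 kcal/mol between the two distorted partners at the transition state at B3LYP-D3(BJ)/def2-SVP in the gas phase.

Where does the step end? The path closes with a reaction energy that comes to 28.1 kcal/mol between the minima at the two ends of the path, in electronic energy at B3LYP-D3(BJ)/def2-SVP in the gas phase. This step's reaction energy is better taken from ωB97M-V/def2-TZVP, which on the same geometries gives +18.7 kcal/mol.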